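`[Cl:7][C:5][Cl:6].O=[N+]([O-])c1cccc([C:1]#[C:3]c2ccccc2)c1`

Two chlorine atoms sit on C5, a phenyl ring sits on C3, and a benzene ring bearing a nitro group sits on C1 in the step as drawn: `[Cl:7][C:5][Cl:6].O=[N+]([O-])c1cccc([C:1]#[C:3]c2ccccc2)c1>>O=[N+]([O-])c1cccc([C:1]2=[C:3](c3ccccc3)[C@@:5]2([Cl:7])[Cl:6])c1`. The step drawn here, read from left to right, is an addition of a singlet carbene to an alkyne (a cyclopropene forms). On the left stand two molecules. One of them, `[Cl:7][C:5][Cl:6]`, is dichlorocarbene: its carbon C5 is bonded to Cl6 and Cl7 and to no other atom, with two bonds in all and no hydrogen. The other, `O=[N+]([O-])c1cccc([C:1]#[C:3]c2ccccc2)c1`, is a diarylalkyne, with a triple bond between C1 and C3 and no hydrogen on either of these atoms. The benzene ring on C1 carries its nitro group meta to the alkyne, and that group is drawn with a formal plus charge on nitrogen and a formal minus charge on one oxygen; the phenyl ring on C3 has no substituent. On the right stands one molecule, `O=[N+]([O-])c1cccc([C:1]2=[C:3](c3ccccc3)[C:5]2([Cl:7])[Cl:6])c1`, which contains every atom of both reactants. It holds a three-membered ring made of carbon atoms alone. Two bonds form, C5-C1 and C5-C3, and C5 becomes a ring member that carries two chlorine atoms. C1-C3 drops to a double bond, and this double bond lies inside the ring. In the drawing, no bond breaks. By reaction energy is meant the difference between the separate, relaxed molecules of the two sides; all energies are electronic energies in the gas phase; the two levels differ in how the energy is computed, not in the structures: the geometries are those of B3LYP-D3(BJ)/def2-SVP. At B3LYP/def2-SVP this step's reaction energy is -67.6 kcal/mol; at B3LYP-D3(BJ)/def2-SVP it is -75.7 kcal/mol; that is a shift of -8.1 kcal/mol. Over 239 counted steps of this class, the median shift is -4.7 kcal/mol and eight of ten fall between -7.8 kcal/mol and -3.3 kcal/mol; this step, one of those counted, lies under that span. Given a further step of the class, the reaction energy at B3LYP-D3(BJ)/def2-SVP is estimated as the one at B3LYP/def2-SVP less 4.7 kcal/mol; 3.1 kcal/mol is the margin, as far as that span reaches from the median; that margin is on the change of level alone. Applied to this step, the rule turns -67.6 kcal/mol into -72.3 kcal/mol (less 4.7 kcal/mol); the calculation at B3LYP-D3(BJ)/def2-SVP has -75.7 kcal/mol, a gap of 3.4 kcal/mol, outside the margin.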